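How high a barrier stands between the terminal alkene of this ester and the cyclohexyl nitrile oxide?

Here is the reaction as drawn: `C1(CC2=C(C(C1)=O)[C@H](C(C(OC[CH:2]=[CH2:3])=O)=C(N2)C)c1c(F)c(Cl)cc(c1)C(F)(F)F)(C)C.C1CCCC(C1)[C:4]#[N+:9][O-:6]>>C1CCCCC1[C:4]1[CH2:3][C@@H:2]([O:6][N:9]=1)COC(=O)C1=C(C)NC2=C([C@H]1c1c(F)c(Cl)cc(c1)C(F)(F)F)C(CC(C2)(C)C)=O`

The reaction is a cycloaddition of a nitrile oxide to a terminal alkene.

As a synthetic chemist I read the drawing atom by atom. C2 carries the methylene group that links it to the ester oxygen, and C3 is a bare methylene end. On the other partner, C4 bears the cyclohexyl ring, and N9 stands between C4 and O6. In the product, C3-C4 and C2-O6 are new bonds. C3-C2 turns into a single bond, and C4-N9 drops to a double bond as drawn. The product therefore holds a new five-membered ring. The rest of the substrate, with its fused rings and the aryl group bearing fluorine, chlorine and the trifluoromethyl group, is drawn unchanged.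

How long are C3-C4 and C2-O6 at the transition state, how much bond do they carry there, and which partner gives up electrons? The source of energies and structures is OrbMol v2, which is a neural network potential. The potential was fitted to ωB97M-V/def2-TZVPD. A small network taught on like steps at the potential's target DFT level corrected geometries and energies alike.

The optimised transition state has C3-C4 of length 2.15 Å and C2-O6 at 2.29 Å at the transition state. Beside those stand C3-C4 at 1.50 Å at the path's end and C2-O6 at 1.44 Å in the path's last minimum.

GFN2-xTB provided the Wiberg bond orders and the charges. On that measure the new contacts carry C3-C4 with a bond order of 0.27 at the saddle and C2-O6 with a bond order of 0.19. The bonds drawn in the partners appear here as C3-C2 with a bond order of 1.69, C4-N9 with a bond order of 2.11 and N9-O6 with a bond order of 1.35.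

Which partner gives electrons at this geometry? The substrate has given up electron density at the transition state, and the cyclohexyl nitrile oxide has taken up electron density at the saddle point.

Now the height of the climb.

Gas-phase electronic energy is meant, measured from the partners' complex.

For this step the computation yields a 16.0 kcal/mol barrier. Just one starting conformer and arrangement of the partners was followed.

And where does the step finish? The balance comes out as a -44.8 kcal/mol reaction energy from the first minimum to the last.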